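`CC1([S@H+:2][Si-:4](C)C)CC1`

Two methyl groups sit on Si4, while S2 carries H2 and a cyclopropane carbon that also bears a methyl group: `CC1([S@H+:2][Si-:4](C)C)CC1>>CC1([S:2][SiH:4](C)C)CC1`.

As drawn, from left to right, this step is a shift of a hydrogen from sulfur to silicon in the Lewis adduct of a silylene with a single thiol molecule, the second half of the insertion into the S-H bond, computed in the gas phase.

What does the reactant `C[Si-:4](C)[SH+:2]C1(C)CC1` hold at its reacting atoms? S2 has three bonds, to H2, to Si4 and to the ring carbon, and it carries the formal positive charge. Si4 also has three bonds, to S2 and to the two methyl carbons, and it carries the formal negative charge. The two formal charges stand on directly bonded atoms.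

Which bonds change as drawn? The S2-H2 bond breaks and the Si4-H2 bond forms.

What is new in the product `C[SiH:4](C)[S:2]C1(C)CC1`? Si4 now bears the former H2 beside its two methyl groups and S2, which makes four bonds. S2 now bears two bonds, to Si4 and to the ring carbon. Both atoms are formally neutral.

In the steps of this class one molecule passes through the saddle point; either barrier is a height above the reactant at its lowest located minimum; energies, harmonic frequencies and geometries are from B3LYP-D3(BJ)/def2-SVP, the gas ideal, 1 atm, 298.15 K.

To reach a free energy of activation the electronic barrier is corrected for zero-point energy, for thermal enthalpy and, through minus the temperature times its change, for entropy.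

In free energy the barrier of this step reads 8.5 kcal/mol, in electronic energy 10.2 kcal/mol: they differ by the correction, -1.7 kcal/mol.

141 steps of the class are counted: their median correction is -2.2 kcal/mol, and four of five run from -2.8 kcal/mol to -1.7 kcal/mol; this step's correction lies at the upper end of that range.

Expect a further step's barrier in free energy to be its electronic barrier less 2.2 kcal/mol, with a margin of 0.6 kcal/mol, as in at least four of five counted steps of the class.

On this step the rule predicts 8.0 kcal/mol, the calculation finds 8.5 kcal/mol, 0.5 kcal/mol away, inside the margin.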